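`[CH2:9]=[S+:4][O-:6].COC(=O)[C:5]#[C:8]c1ccccc1`

Two bonds have to be made: C9-C8 joins the methylene carbon of one partner to an alkyne carbon, and O6-C5 joins the oxygen of that partner to the other alkyne carbon. The drawing shows the whole change: `[CH2:9]=[S+:4][O-:6].COC(=O)[C:5]#[C:8]c1ccccc1>>COC(=O)[C:5]1=[C:8](c2ccccc2)[CH2:9][S:4][O:6]1`. As drawn, from left to right, this step is a 1,3-dipolar cycloaddition of a sulfine (a thiocarbonyl oxide) to an alkyne.

On the left, C9 is doubly bonded to S4, which carries a formal positive charge, and S4 is singly bonded to O6, which carries a formal negative charge. S4 stands between C9 and O6, so these three atoms form a chain, and its two ends are the atoms that gain new bonds. In the alkyne, C5 bears the ester group, C8 bears the phenyl ring, and C8-C5 is drawn as a triple bond. On the right, C8-C5 is drawn as a double bond, C9-S4 drops to a single bond, and the formal charges are gone. C5, C8, C9, S4 and O6 make up a five-membered ring, with S4 bonded to C9 and to O6. The ester group and the phenyl ring stay as drawn on their carbons.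

Two conventions come in here. By bond order is meant the Wiberg bond order in the IAO basis. Unless something else is named, an energy here is an electronic energy at B3LYP-D3(BJ)/def2-SVP in the gas phase, and a barrier is counted from the complex of the two partners. The atoms to watch are the pairs C9 with C8 and O6 with C5. At 25% of the stretch of the path in which the bonds change the electronic energy at B3LYP-D3(BJ)/def2-SVP in the gas phase is 18.3 kcal/mol above the complex of the two partners, with C9-C8 at 2.30 Å (bond order 0.23), O6-C5 at 2.36 Å (0.15).

The saddle point comes next, the highest place on the way between the two ends. Where does the transition state lie? The transition state lies at 36% of the stretch of the path in which the bonds change. Judged by how far the bond changes have come, the transition state is early.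

The height of that saddle point is the next thing to settle. How high does it stand? The climb comes out as a barrier of 19.7 kcal/mol in electronic energy above the complex of the two partners at B3LYP-D3(BJ)/def2-SVP in the gas phase. Beside it stands a barrier of 26.9 kcal/mol in electronic energy above the complex of the two partners at ωB97M-V/def2-TZVP//B3LYP-D3(BJ)/def2-SVP in the gas phase.

The two new bonds are of different kinds: C9-C8 links two carbons, and O6-C5 links oxygen to carbon. Do they change together or one after the other? Along the path O6-C5 lags behind C9-C8. C9-C8 is half changed at 42% of the stretch of the path in which the bonds change, and O6-C5 is half changed at 60% of that stretch. The path has a single stage.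

C9-C8 and O6-C5 are again the bonds to read, now on the other side of the transition state. At 52% of the stretch of the path in which the bonds change the electronic energy at B3LYP-D3(BJ)/def2-SVP in the gas phase is 14.7 kcal/mol above the complex of the two partners, with C9-C8 at 1.88 Å (bond order 0.68), O6-C5 at 2.13 Å (0.43).

The point at 52% of that stretch is not the path's end: its energy stands 69.1 kcal/mol above the minimum at the product end of the path. The calculation gives a -54.4 kcal/mol reaction energy in electronic energy between the minima at the two ends of the path at B3LYP-D3(BJ)/def2-SVP in the gas phase. A basis as small as def2-SVP describes oxidised sulfur poorly. B3LYP-D3(BJ)/def2-SVP puts this step's reaction energy too low: on the same geometries ωB97M-V/def2-TZVP gives -44.6 kcal/mol.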